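`O=C1CC[N+:9](=[CH2:5])[N-:7]1.CC(=O)N[CH:6]=[CH2:2]`

Two bonds have to be made and none has to be broken outright: C5-C6 forms and N7-C2 forms in `O=C1CC[N+:9](=[CH2:5])[N-:7]1.CC(=O)N[CH:6]=[CH2:2]>>CC(=O)N[C@@H:6]1[CH2:5][N:9]2CCC(=O)[N:7]2[CH2:2]1`. C5-N9 drops to a single bond, and C6-C2 drops to a single bond. The step drawn here, read from left to right, is a 1,3-dipolar cycloaddition of an azomethine imine to an alkene.

Which atoms meet which? C5 is the methylene carbon on the positively charged N9, and N7 is the negatively charged ring nitrogen beside the carbonyl carbon. C6 carries the acetamido group, and C2 is the methylene end of the alkene. So C5 goes to the substituted carbon C6, N7 goes to C2, and a new ring of five atoms closes: C6, C5, N9, N7, C2.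

Where was the saddle point found? It was optimised at B3LYP-D3(BJ)/def2-SVP, as were the minima on both sides, and its shape is endo. Every other level here is a single point on those structures: B3LYP/6-31G(d), then M06-2X/def2-TZVP, then ωB97X-D/def2-TZVP.

What does each of those levels do to the barrier? What follows is electronic energy at B3LYP-D3(BJ)/def2-SVP in the gas phase, with each barrier counted from the separated molecules, wherever nothing else is named. Taking the single points one at a time, from B3LYP-D3(BJ)/def2-SVP to B3LYP/6-31G(d)//B3LYP-D3(BJ)/def2-SVP the barrier, counted from the separated molecules, rises by 8.5 kcal/mol; both barriers are in electronic energy in the gas phase. For the second of them, from B3LYP-D3(BJ)/def2-SVP to M06-2X/def2-TZVP//B3LYP-D3(BJ)/def2-SVP the barrier, counted from the separated molecules, rises by 5.3 kcal/mol; both barriers are in electronic energy in the gas phase. For the third, from B3LYP-D3(BJ)/def2-SVP to ωB97X-D/def2-TZVP//B3LYP-D3(BJ)/def2-SVP the barrier, counted from the separated molecules, rises by 5.9 kcal/mol; both barriers are in electronic energy in the gas phase.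

How high, then, is the barrier itself at each level? The barrier in electronic energy above the separated molecules in the gas phase, always with the saddle point and the minima on both sides as optimised at B3LYP-D3(BJ)/def2-SVP, comes to 7.6 kcal/mol at B3LYP-D3(BJ)/def2-SVP, 16.1 kcal/mol at B3LYP/6-31G(d), 12.9 kcal/mol at M06-2X/def2-TZVP and 13.5 kcal/mol at ωB97X-D/def2-TZVP.

And what does the whole step release or cost? The passage from the two reactants to `CC(=O)N[C@@H]1CN2CCC(=O)N2C1` carries a reaction energy of -39.1 kcal/mol at B3LYP-D3(BJ)/def2-SVP in the gas phase, in electronic energy, between the separate, relaxed molecules of the two sides. Next comes a reaction energy of -31.8 kcal/mol at B3LYP/6-31G(d)//B3LYP-D3(BJ)/def2-SVP in the gas phase, in electronic energy, between the separate, relaxed molecules of the two sides. After it stands a reaction energy of -39.0 kcal/mol at M06-2X/def2-TZVP//B3LYP-D3(BJ)/def2-SVP in the gas phase, in electronic energy, between the separate, relaxed molecules of the two sides. The remaining single point brings a reaction energy of -40.6 kcal/mol at ωB97X-D/def2-TZVP//B3LYP-D3(BJ)/def2-SVP in the gas phase, in electronic energy, between the separate, relaxed molecules of the two sides.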